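How far along its path does the saddle point of `Clc1cccc([C:3]([CH:5]=[C:2]=[O:9])=[O:6])c1.[CH:4]#[CH:7]>>Clc1cccc(-[c:3]2[cH:5][c:2](=[O:9])[cH:7][cH:4][o:6]2)c1` lie, and does this step go with the rest of its class?

Take the bonds to be made and broken: O6-C4 and C2-C7 form, and no bond breaks outright. These two new bonds join the ketene `O=C=CC(=O)c1cccc(Cl)c1` to acetylene, `C#C`, and give `O=c1ccoc(-c2cccc(Cl)c2)c1`. The step drawn here, read from left to right, is a [4+2] cycloaddition of an alpha-oxoketene with an alkyne to a 4H-pyran-4-one.

Now go through the two molecules atom by atom. In the ketene, C2 bears no hydrogen; it is doubly bonded to O9 on one side and to C5 on the other. C5 carries one hydrogen and links C2 to C3. C3 is a carbonyl carbon: it holds O6 by a double bond and bears a phenyl ring with a chlorine at the meta position. The chain of reacting atoms runs O6, C3, C5, C2, and its two ends are the atoms that take up the alkyne. Acetylene brings C4 and C7, joined by a triple bond, each with one hydrogen and no other group.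

O6 bonds to C4, and C2 bonds to C7. The product's ring is thereby closed: O6, C3, C5, C2, C7, C4, six atoms, with O6 as its one oxygen.

Written with alternating bonds, that ring shows what becomes of the existing bonds. C3-C5, a single bond in the ketene, rises to a double bond. O6-C3 drops to a single bond. C5-C2 drops to a single bond. C4-C7 drops from a triple to a double bond. O9 stays on C2, outside the ring, as a carbonyl oxygen.

The groups at the reacting atoms are few. The chlorophenyl ring stays on C3, which in the product is bonded to the ring oxygen O6. C5, C4 and C7 each keep their one hydrogen. C2 stands between C5 and C7 in the product's ring.

How far have O6-C4 and C2-C7 come at the saddle point, and how does that stand among steps of the same class?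

At B3LYP-D3(BJ)/def2-SVP in the gas phase: electronic energies, counted from the complex of the two partners; a bond's progress is the share made of its change in Wiberg bond order between the path's two ends. The step has a barrier of 19.9 kcal/mol and a reaction energy of -58.9 kcal/mol. At the saddle point O6-C4 measures 2.18 Å (bond order 0.19) and C2-C7 measures 2.08 Å (bond order 0.33). The 286 steps of its class, computed alike, have a median of 24% for how far the two forming bonds have come at the saddle point, and eight of ten lie between 15% and 27%; here it is 24% on the mean: this step lies inside that span. Up to a reaction energy of -58.4 kcal/mol, their median, these steps make up the more downhill half, with saddle points at a median of 23%; the other half at 25%: in this class the bonds have come less far at the saddle points of the more downhill steps; this step is of the more downhill half. Beside two other classes computed alike, from the most downhill on, each with its median reaction energy and the median of how far the bonds have come at its saddle points: this step's own class, 286 steps: -58.4 kcal/mol, 24%; 138 steps of the kind a transfer of two hydrogens from formic acid to a carbonyl group, drawn as one step: -16.9 kcal/mol, 42%; 75 steps of the kind a selenoxide syn elimination: -6.6 kcal/mol, 46%. In 0 of every 100 steps of this step's class the bond that stands in O6-C4's place is further along at the saddle point than the one in C2-C7's, in 66 the other way round; in 34 the two are level or no call can be made; for this step no call can be made. In this step's class the bonds have come within 9 points of the class's median in eight of ten or more of the steps: so much to allow for on a next step of the class; less far the more downhill that next step is.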